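Which bonds are made and broken in the step `C/[C:4](O)=[C:2](\N)[C:5](=[O:9])[OH:6]>>C[C:4](O)([OH:6])[C:2](N)=[C:5]=[O:9]`, and what does each reacting atom bear in the product?

C4-O6 has to be made and C5-O6 has to be broken. What changes in this step is this: a carbon-oxygen bond forms, a carbon-oxygen bond breaks, a carbon-carbon single bond becomes a double bond and a carbon-carbon double bond becomes a single bond; the class of this step holds steps that start from one molecule, taken from two public data sets and computed anew, that share one pattern of such changes with it. For the class it counts which bonds change and which of them share an atom, nothing else in the molecule; no member has more than 10 non-hydrogen atoms.

The reactant is a single open-chain molecule, a carboxylic acid whose carbon C5 is attached to C2, one end of a carbon-carbon double bond. Besides C5, C2 bears an amino group. C4, the other end of that double bond, bears a methyl group and a hydroxyl group. C5 bears the carbonyl oxygen O9 and the hydroxyl oxygen O6. O6 is the atom shared by the two carbon-oxygen bonds that change: its carbon partner is C5 in the reactant and C4 in the product. C2-C4 drops to a single bond, and C5-C2 rises to a double bond. At the saddle point C2, C4, C5 and O6 form a ring of four atoms, and O9 lies outside it. The product is a ketene: C5 is doubly bonded to both C2 and O9, and C4 now bears two hydroxyl groups beside its methyl group.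

The two barriers are taken from the minimum at the reactant end of the path; one level serves throughout, B3LYP-D3(BJ)/def2-SVP, for geometries and harmonic frequencies too; free energies are for an ideal gas at 1 atm, 298.15 K; in this class one molecule passes through the saddle point. The Gibbs free energy of activation is the electronic barrier plus the changes in zero-point energy and thermal enthalpy, plus the entropy term, which is minus the temperature times the change in entropy. A correction of -1.1 kcal/mol leads from this step's barrier of 61.5 kcal/mol in electronic energy to 60.4 kcal/mol in free energy. 284 of this class's steps give a median correction of -2.2 kcal/mol; their middle four fifths span -3.3 kcal/mol to -0.7 kcal/mol; the step told here lies inside that range. With 2.2 kcal/mol taken off, the electronic barrier met the barrier in free energy within 1.5 kcal/mol in at least four of five counted steps; the same serves for a further step of the class. On this step the rule predicts 59.3 kcal/mol, the calculation finds 60.4 kcal/mol, 1.1 kcal/mol away, inside the margin.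

How often such an estimate holds was counted on some computed cases of the class; for further cases it may hold less often.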